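`[H]/N=[C:2](\[O:3][C:9](=C)C)[NH2:6]`

C9-N6 forms, C9-O3 breaks and C2-N6 breaks in the reaction `[H]/N=[C:2](\[O:3][C:9](=C)C)[NH2:6]>>C=[C:9](C)[NH2:6].N=[C:2]=[O:3]`. Sorted by what happens to the bonds, this step stands with steps that start from one molecule, from two public data sets, recomputed alike, in which likewise a carbon-nitrogen bond forms, a carbon-nitrogen bond breaks, a carbon-oxygen bond breaks and a carbon-oxygen single bond becomes a double bond. The sorting looks at the changing bonds and at which of them share an atom, at nothing beyond in the molecule; the members hold up to 10 non-hydrogen atoms.

What are you looking at on the left? One molecule, an isourea. C2 carries three atoms: an imine nitrogen with its hydrogen, the nitrogen N6 of an amino group, and O3. O3 links C2 to C9. And what sits on C9? You find a methyl group there and a methylene end, joined to C9 by a double bond, and with O3 that makes three neighbours for C9 as well. Now, what has to happen to the amino group? C2-N6 breaks and C9-N6 forms. What happens at the oxygen? C9-O3 breaks, and C2-O3 rises to a double bond. At the saddle point the reacting atoms C2, O3, C9 and N6 form a ring of four atoms. What do you have on the right? You have two molecules. One is an enamine, in which C9 now bears the amino group. The other is isocyanic acid, in which C2 now bears two double bonds, one to O3 and one to the imine nitrogen.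

Counted from the minimum at the reactant end of the path: electronic energies, gas phase, geometries from B3LYP-D3(BJ)/def2-SVP throughout. This step's barrier reads 57.3 kcal/mol at B3LYP-D3(BJ)/def2-SVP and 57.4 kcal/mol at ωB97M-V/def2-TZVP, a move by +0.1 kcal/mol. Over 128 steps of the class, computed alike, that change has a median of +1.0 kcal/mol; its middle eight tenths run from -1.4 kcal/mol to +4.9 kcal/mol: this step lies inside that span. A median move of +1.0 kcal/mol is less than the scatter around it: the allowance counts for more than the median; what carries over to a next step computed alike is the barrier at B3LYP-D3(BJ)/def2-SVP plus the class's median, with an allowance of 3.9 kcal/mol, as an estimate of the barrier at ωB97M-V/def2-TZVP: of the steps counted, eight of ten or more bear that out. This step's own barriers, 57.3 kcal/mol at B3LYP-D3(BJ)/def2-SVP and 57.4 kcal/mol at ωB97M-V/def2-TZVP, differ by 0.1 kcal/mol; adding the median gives 58.3 kcal/mol and leaves 0.9 kcal/mol: within the allowance; for this one step adding the median widens the miss. The 128 steps counted include this step.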